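Let us start with what is drawn on the board, `C[Si](C)(C)O[C@H:4]1[CH:9]=[CH:1][CH:5]=[CH:2]1`. It is a five-membered carbon ring. C4 is the one saturated ring atom, and it carries both H4 and the oxygen of the trimethylsilyloxy group. Its ring neighbours are C9 and C2, each the end of a double bond. In `C[Si](C)(C)O[C:4]1=[CH:9][CH:1]=[CH:5][CH2:2]1` the hydrogen sits on C2. So H4-C4 breaks and H4-C2 forms. C4-C9 rises to a double bond, and C9-C1 drops to a single bond. C1-C5 rises to a double bond, and C5-C2 drops to a single bond. The oxygen now stands on a doubly bonded carbon.

What would one expect from the structures alone? The forecaster reasoned that the ring keeps origin and terminus of the migrating hydrogen close, so that the climb should be moderate. It thought that the oxygen lone pair could feed into the ring carbons at the saddle point, which should take something off the barrier. For the reaction energy the forecaster argued that the oxygen lone pair would conjugate with the new double bond at C4, so that the product should lie below the reactant.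

Now we need a convention: energies are given in electronic energy at ωB97M-V/def2-TZVP//B3LYP-D3(BJ)/def2-SVP in the gas phase, unless something else is named, and a barrier is counted from the reactant at its lowest located minimum. For this hydrogen shift we get a barrier in electronic energy above the reactant at its lowest located minimum at ωB97M-V/def2-TZVP//B3LYP-D3(BJ)/def2-SVP in the gas phase that comes to 22.5 kcal/mol. On the height of the climb, the blind forecast of 24.0 kcal/mol for the barrier in electronic energy above the reactant at its lowest located minimum at ωB97M-V/def2-TZVP//B3LYP-D3(BJ)/def2-SVP in the gas phase came out 1.5 kcal/mol too high, which counts as a hit. The blind forecast of -5.0 kcal/mol for the reaction energy in electronic energy between the separate, relaxed molecules of the two sides at ωB97M-V/def2-TZVP//B3LYP-D3(BJ)/def2-SVP in the gas phase came out 4.7 kcal/mol too high.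

That same saddle point can be quoted in other kinds of energy, so we walk along them. To begin with, going from electronic energy to electronic energy with zero-point energy at B3LYP-D3(BJ)/def2-SVP in the gas phase lowers the barrier, counted from the reactant at its lowest located minimum, by 2.3 kcal/mol. Next, going from electronic energy to enthalpy at B3LYP-D3(BJ)/def2-SVP in the gas phase lowers the barrier, counted from the reactant at its lowest located minimum, by 2.5 kcal/mol. With the entropy included we write down a barrier in free energy (harmonic, 1 atm) above the reactant at its lowest located minimum at ωB97M-V/def2-TZVP//B3LYP-D3(BJ)/def2-SVP in the gas phase that comes to 20.3 kcal/mol. The treatment of low modes after Grimme lets each vibration's entropy lie between that of a harmonic oscillator and that of a free rotor, closer to the rotor the softer the vibration, while zero-point energy and enthalpy stay harmonic. With it we have a barrier in free energy (low modes after Grimme, 1 atm) above the reactant at its lowest located minimum at ωB97M-V/def2-TZVP//B3LYP-D3(BJ)/def2-SVP in the gas phase that comes to 20.3 kcal/mol. Changing the standard state as well leaves us with a barrier in free energy (low modes after Grimme, 1 M) above the reactant at its lowest located minimum at ωB97M-V/def2-TZVP//B3LYP-D3(BJ)/def2-SVP in the gas phase that comes to 20.3 kcal/mol.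

Then we keep the geometries and change the level: on the geometries optimised at B3LYP-D3(BJ)/def2-SVP, the saddle point's and those of the minima on both sides, the barrier in electronic energy above the reactant at its lowest located minimum in the gas phase comes to 20.9 kcal/mol at B3LYP-D3(BJ)/def2-SVP, 23.2 kcal/mol at B3LYP-D3(BJ)/def2-TZVP, 19.6 kcal/mol at PBE0-D3(BJ)/def2-TZVP, 20.2 kcal/mol at ωB97X-D/def2-SVP and 22.5 kcal/mol at ωB97M-V/def2-TZVP. Against the geometry's own level, going from B3LYP-D3(BJ)/def2-SVP to B3LYP-D3(BJ)/def2-TZVP//B3LYP-D3(BJ)/def2-SVP, in electronic energy in the gas phase, raises the barrier, counted from the reactant at its lowest located minimum, by 2.2 kcal/mol. With another functional, going from B3LYP-D3(BJ)/def2-SVP to PBE0-D3(BJ)/def2-TZVP//B3LYP-D3(BJ)/def2-SVP, in electronic energy in the gas phase, lowers the barrier, counted from the reactant at its lowest located minimum, by 1.4 kcal/mol. Likewise, going from B3LYP-D3(BJ)/def2-SVP to ωB97X-D/def2-SVP//B3LYP-D3(BJ)/def2-SVP, in electronic energy in the gas phase, moves the barrier, counted from the reactant at its lowest located minimum, by 0.8 kcal/mol, which counts as about the same.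

The media remain. For acetonitrile, going from the gas phase to the SMD (solvation model based on density) continuum model of acetonitrile at B3LYP-D3(BJ)/def2-SVP, in electronic energy, moves the barrier, counted from the reactant at its lowest located minimum, by 0.7 kcal/mol, which counts as about the same. For toluene, going from the gas phase to the SMD (solvation model based on density) continuum model of toluene at B3LYP-D3(BJ)/def2-SVP, in electronic energy, moves the barrier, counted from the reactant at its lowest located minimum, by 0.4 kcal/mol, which counts as about the same.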